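I look at what sits around the reacting atoms in `c12CC[C@@H]3C(CC[C@@H](C3(C)C)O)=Cc2[c:6]c(OC[CH:4]=[CH2:8])c(c1)C>>C1C[C@@H]2C(=Cc3c1cc(c1OC[C@H:4]([c:6]13)[CH2:8])C)CC[C@H](O)C2(C)C`. C6 is a ring carbon with an open valence. One neighbour of C6 carries the allyloxy oxygen. The other neighbour carries the ring-bound alkene. C4 is the inner alkene carbon of the allyl group, bonded to the methylene on oxygen. C8 is the terminal methylene of that alkene. One bond must form, and that is C4-C6. C8-C4 turns into a single bond. In the product the open valence sits on C8.

The drawing shows a closure of a five-membered ring by an aryl radical on an allyl group.

What should set the barrier? The forecaster reasoned that an aryl radical would be very reactive. It thought the radical orbital would point straight at the side chain. The alkenyl neighbour should raise the barrier only modestly. Folding the allyl chain should cost something too. The forecaster expected a strongly exothermic step with an early transition state. It reasoned that the forming bond would stay stretched there. It argued that the ring constraint would limit the stretch.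

How far apart are the reacting atoms at the transition state? The calculation returns a C4-C6 distance of 2.34 Å in the transition state. The forecast of 2.32 Å for C4-C6 ended up 0.02 Å too short.

Now the double bond. I line up C8-C4 at 1.32 Å at the reactant end of the path, C8-C4 at 1.34 Å at the saddle and C8-C4 at 1.48 Å at the end of the path. I also note C4-C6 of length 1.52 Å in the path's last minimum.

Now the height. Barriers start from the reactant-side minimum, in gas-phase electronic energy. The source of the energies and structures is a neural network potential, OrbMol v2. I get a 2.1 kcal/mol barrier. The blind guess of 5.5 kcal/mol for the barrier was 3.4 kcal/mol too high. The barrier is that of a single initial conformer.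

One question remains: where does the step finish? The step comes out with a reaction energy of -33.6 kcal/mol, from the first minimum to the last. The potential approximates ωB97M-V in def2-TZVPD.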